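`C[S@@:3](=O)[O:5][CH2:9][C:1]#[C:6]c1cccc(Cl)c1`

Note to self, start with the ring: S3, O5, C9, C1 and C6 are the five reacting atoms, and the bonds change around that ring at the transition state. The whole step as drawn is `C[S@@:3](=O)[O:5][CH2:9][C:1]#[C:6]c1cccc(Cl)c1>>C[S@@:3](=O)(=[O:5])[C:6](c1cccc(Cl)c1)=[C:1]=[CH2:9]`. As drawn, from left to right, this step is a [2,3] rearrangement of a propargyl sulfinate to an allenyl sulfone.

Go through the left side atom by atom. S3 carries a methyl group, a doubly bonded oxygen and O5. O5 links S3 to the methylene carbon C9. C9 is attached to C1, C1 is triply bonded to C6, and C6 carries the aryl ring with its chlorine. On the right side S3 carries the same methyl group and the same doubly bonded oxygen, O5 is a second doubly bonded oxygen on S3, and S3 is attached to C6. C6 keeps the aryl ring and is doubly bonded to C1, and C1 is doubly bonded to C9, so C9, C1 and C6 make up the allene, with C9 as its methylene end.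

So C6-S3 forms and C9-O5 breaks. C1-C9 rises to a double bond, and so does O5-S3. In both drawings O5 is bonded to S3; the link that goes is the one from O5 to C9.

Three things to pin down along the path: where the transition state lies, how high it stands, and how the changes at C6 and C9 line up. Conventions for these notes: unless something else is named, an energy here is an electronic energy at B3LYP-D3(BJ)/def2-SVP in the gas phase, and a barrier is counted from the minimum at the reactant end of the path. Also, the bond orders are of Wiberg's kind, in the IAO basis.

The atoms to watch are C6 with S3, and C9 with O5. 1% into the stretch of the path in which the bonds change, the electronic energy at B3LYP-D3(BJ)/def2-SVP in the gas phase stands at 18.8 kcal/mol above the minimum at the reactant end of the path; C6-S3 is 2.58 Å long (bond order 0.06), C9-O5 is 1.46 Å long (0.91).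

Where does the transition state lie? The transition state comes at 51% of the stretch of the path in which the bonds change. In terms of bond order, the two forming and breaking bonds have made 54% of their change in bond order at the transition state, on average: by that measure (under 40% early, over 60% late) it is central; where it lies on the way, in per cent of the stretch, is another measure.

And how high does it stand? The calculation has a 32.0 kcal/mol barrier in electronic energy above the minimum at the reactant end of the path at B3LYP-D3(BJ)/def2-SVP in the gas phase there. Right beside it goes a 25.8 kcal/mol barrier in electronic energy above the minimum at the reactant end of the path at ωB97M-V/def2-TZVP//B3LYP-D3(BJ)/def2-SVP in the gas phase.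

Which of the two bonds, C6-S3 or C9-O5, has come further at that point? C6-S3 is further along than C9-O5 at the transition state.

Do they change together or one after the other over the whole stretch? Along the path C9-O5 lags behind C6-S3. Per bond, C6-S3 reaches half of its change at 35% of the stretch of the path in which the bonds change, and C9-O5 reaches half of its change at 62% of that stretch. The path has a single stage.

Now C6 with S3 and C9 with O5 once more, on the product side of the transition state. 75% into the stretch of the path in which the bonds change, the electronic energy at B3LYP-D3(BJ)/def2-SVP in the gas phase stands at 23.9 kcal/mol above the minimum at the reactant end of the path; C6-S3 is 1.92 Å long (bond order 0.66), C9-O5 is 2.08 Å long (0.21). The point at 75% of that stretch is not the path's end: its energy stands 23.8 kcal/mol above the minimum at the product end of the path. The step has a reaction energy in electronic energy between the minima at the two ends of the path at B3LYP-D3(BJ)/def2-SVP in the gas phase that comes to 0.1 kcal/mol. Oxidised sulfur needs a larger basis than def2-SVP. On the same geometries the more reliable ωB97M-V/def2-TZVP gives this step a reaction energy of -13.2 kcal/mol. In electronic energy the step is therefore downhill, not uphill.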